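For the reaction `C1CC1[C:9]#[N+:8][O-:7].O=C/[CH:6]=[CH:1]/C(F)(F)F>>O=C[C@@H:6]1[O:7][N:8]=[C:9](C2CC2)[C@H:1]1C(F)(F)F`, which bonds change, what kind of saddle point does the step pass through, and how high is its barrier from one setting of the calculation to the next?

A cyclopropyl group sits on C9, the carbon at one end of the chain C9, N8, O7. C9 is triple-bonded to N8, N8 bears a formal positive charge, and O7, singly bonded to N8, bears a formal negative charge. On the other partner a formyl group sits on C6 and a trifluoromethyl group sits on C1. These two carbons share a double bond, each carries one hydrogen, and the two groups stand trans across that bond as drawn.

The chain has two ends and the double bond has two carbons, and the product shows which goes with which. C9 is bonded to C1, the carbon with the trifluoromethyl group, and O7 is bonded to C6, the carbon with the formyl group. So two bonds form, C9-C1 and O7-C6. C9-N8 drops to a double bond, and C1-C6 drops to a single bond. O7-N8 is drawn single on both sides. N8 and O7 carry no formal charge in the product.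

The ring of the product runs O7, N8, C9, C1, C6, which makes five ring atoms, and C9 keeps its cyclopropyl group. The formyl group stays on C6 and the trifluoromethyl group stays on C1. Each of C6 and C1 is a stereocentre in the product as drawn. At the saddle point the reacting atoms form a ring of five atoms, and the carbonyl of the formyl group is s-cis to the reacting double bond.

Energies are electronic, at B3LYP-D3(BJ)/def2-SVP; the barrier is counted from the complex of the two partners; each number in a solvent rests on single points at the gas-phase geometries and is set against the gas phase; 0.5 kcal/mol or less counts as about the same. For this saddle point the calculation gives a barrier of 10.9 kcal/mol in the gas phase. For acetonitrile, the conductor-like model raises the barrier by 0.3 kcal/mol; SMD raises it by 0.5 kcal/mol: both count as about the same as in the gas phase. For toluene, the conductor-like model raises the barrier by 0.1 kcal/mol; SMD raises it by 0.5 kcal/mol: both count as about the same as in the gas phase. Acetonitrile and toluene leave the barrier about where the other does, 0.2 kcal/mol apart, both in the conductor-like model. Charges are IAO charges. The labelled atoms are C9, N8 and O7 of the chain and C6 and C1 of the double bond; at them C9-C1 and O7-C6 form, C9-N8 drops to a double bond and C1-C6 drops to a single bond. At the transition state the labelled atoms bear about as much charge, signs aside, as at the reactant end of the path. Take 100 steps computed alike whose labelled atoms bear about as much charge, signs aside, at the transition state: acetonitrile in the conductor-like model lowers the barrier in 48 of them, leaves it about the same in 35 and raises it in 17; this step is among the 35 with about the same barrier; in SMD acetonitrile leaves this step's barrier about the same.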